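`C[Si:3](C)(C)[C:7](c1c(F)c(F)c(F)c(F)c1F)=[O:6]`

Si3-O6 and Si3-C7: which of these two bonds has to be made and which has to be broken in `C[Si:3](C)(C)[C:7](c1c(F)c(F)c(F)c(F)c1F)=[O:6]>>C[Si:3](C)(C)[O:6][C:7]c1c(F)c(F)c(F)c(F)c1F`? Read the two sides and you have it: Si3-O6 forms and Si3-C7 breaks. As drawn, from left to right, this step is a 1,2-shift of silicon from carbon to oxygen in an acylsilane.

Now go through the reactant, `C[Si:3](C)(C)[C:7](=[O:6])c1c(F)c(F)c(F)c(F)c1F`, with me, one reacting atom at a time. What does Si3 carry? Three methyl groups and C7, so you count four bonds, all of them to carbon. What does C7 carry? You find three neighbours: Si3 by a single bond, O6 by a double bond, and one carbon of a six-membered carbon ring. That ring is a pentafluorophenyl group: the ring carbon joined to C7 bears no fluorine, and each of the other five ring carbons bears one fluorine. And O6? It is a terminal atom, bonded to C7 alone. Neither side of the reaction carries a formal charge.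

The carbonyl group changes too: C7-O6 drops to a single bond. The three methyl groups and the ring stay as drawn on both sides.

So what is new in the product, `C[Si:3](C)(C)[O:6][C:7]c1c(F)c(F)c(F)c(F)c1F`? The new Si3-O6 bond makes O6 a bridge between Si3 and C7. Si3 now bears O6 along with its three methyl groups. C7 now bears two neighbours, O6 and the ring carbon, and carries no hydrogen.

Barriers from the reactant at its lowest located minimum, in electronic energy, in the gas phase, on geometries optimised at B3LYP-D3(BJ)/def2-SVP. -6.5 kcal/mol: by so much this step's barrier moves from B3LYP-D3(BJ)/def2-SVP, 36.4 kcal/mol, to ωB97M-V/def2-TZVP, 29.9 kcal/mol. Its class, 41 steps computed alike, has a median of -6.8 kcal/mol for that change, with eight of ten from -7.7 kcal/mol to -6.7 kcal/mol: this step lies over the upper end of that span. The barrier at B3LYP-D3(BJ)/def2-SVP with the class's median added came within 0.9 kcal/mol of the barrier at ωB97M-V/def2-TZVP in eight of ten or more of these steps: allow for as much on a next step of the class. This step's own sum, 29.6 kcal/mol, misses its barrier at ωB97M-V/def2-TZVP by 0.3 kcal/mol: within the allowance; the allowance is the longer of the span's two sides, so a step beyond the span's nearer end can still lie within the allowance; taken as it is, the barrier at B3LYP-D3(BJ)/def2-SVP misses that at ωB97M-V/def2-TZVP by 6.5 kcal/mol; this step is one of the 41 steps counted.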